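Look at `COc1ccc([N:7]=[N+:1]=[N-:8])cc1.C/[CH:9]=[CH:3]/C=O>>COc1ccc([N:7]2[N:1]=[N:8][C@@H:3](C=O)[C@@H:9]2C)cc1` and ask which bonds you have to make: N7-C9 and N8-C3 are the two that form. As drawn, from left to right, this step is a 1,3-dipolar cycloaddition of an azide to an alkene.

What are you looking at on the left? The first molecule is an aryl azide: a benzene ring with a methoxy group and, para to it, a chain of three nitrogens. N7 is the nitrogen bonded to the ring, N1 is the middle one with the formal positive charge, and N8 is the terminal one with the formal negative charge. And the second molecule? It is crotonaldehyde, drawn trans across its C9-C3 double bond. C9 carries a methyl group and a hydrogen; C3 carries the aldehyde group and a hydrogen.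

Which bonds are gone? You will find none that breaks outright. N7-N1 drops to a single bond, and C9-C3 drops to a single bond.

What do you have on the right? One molecule, a triazoline, with a ring of five atoms. Walking round it, you meet N7, N1, N8, C3 and C9, with a double bond between N1 and N8. The product carries no formal charges. In the ring, C9 is the neighbour of N7, and C3 is the neighbour of N8. Both of these carbons are stereocentres, each drawn with a defined configuration.

All energies are electronic energies in the gas phase; one set of geometries, optimised at B3LYP-D3(BJ)/def2-SVP, serves both levels; a reaction energy is the difference between the separate, relaxed molecules of the two sides. From B3LYP-D3(BJ)/def2-SVP to ωB97M-V/def2-TZVP this step's reaction energy goes from -22.8 kcal/mol to -26.2 kcal/mol: the reaction energy shifts by -3.4 kcal/mol. In this class, with 636 steps counted, shifts run from -3.9 kcal/mol to -1.6 kcal/mol in eight cases of ten, with a median of -2.8 kcal/mol; this step, one of those counted, lies inside that span. For a further step in this class, its reaction energy at B3LYP-D3(BJ)/def2-SVP less 2.8 kcal/mol stands for the one at ωB97M-V/def2-TZVP; 1.2 kcal/mol is the margin, that span's farthest reach from its median; the margin is on the shift between the two levels alone, not on how accurate either level is. Worked on this step, -22.8 kcal/mol less 2.8 kcal/mol makes -25.6 kcal/mol, where ωB97M-V/def2-TZVP gives -26.2 kcal/mol; the difference, 0.6 kcal/mol, is inside the margin.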